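`[cH:3]1[cH:9][n:7][n:4][cH:2][n:10]1.CC(C)C(=O)[CH:6]=[CH2:5]`

Notes for later, triazine plus ketone. At the alkene end of the ketone, C6 carries the carbonyl group, the isopropyl group sits on the carbonyl carbon, and C5 is a plain methylene end. On the ring partner nothing is substituted: C2, C3 and C9 each hold one hydrogen, and N4, N7 and N10 hold none. C2 stands between N4 and N10, so it has two nitrogen neighbours; C9 stands between N7 and C3, so it has one. The ring is six-membered, with C2 and C9 across from each other: N4 and N7 lie on one path between them, N10 and C3 on the other. Here is the reaction as drawn: `[cH:3]1[cH:9][n:7][n:4][cH:2][n:10]1.CC(C)C(=O)[CH:6]=[CH2:5]>>CC(C)C(=O)[C@@H:6]1[C@H:2]2[N:4]=[N:7][C@H:9]([CH:3]=[N:10]2)[CH2:5]1`.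

Reading across the arrow, C9-C5 forms and C2-C6 forms, so the two new bonds join the ends of the alkene to those two opposite ring carbons. The orientation comes straight from the drawing: C6, with the carbonyl group on it, ends up on C2, the ring carbon with two nitrogen neighbours, and the methylene C5 ends up on C9. Nothing leaves: every atom of both partners is still there in the product. That product is a bicycle with C2 and C9 as bridgeheads and three bridges of two atoms each: N4 and N7, N10 and C3, C6 and C5. N7-N4 rises to a double bond, C3-N10 rises to a double bond, and C5-C6 drops to a single bond. The carbonyl group stays on C6 and the isopropyl group stays on the carbonyl carbon. C2, C6 and C9 are drawn as stereocentres in the product, and C5 is now a ring methylene between C6 and C9.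

How high is this step?

Each number in a solvent rests on single points at the gas-phase geometries, in electronic energy at B3LYP-D3(BJ)/def2-SVP, and is set against the gas phase; the barrier is counted from the complex of the two partners; up to 0.5 kcal/mol counts as about the same. The calculation finds a barrier of 20.6 kcal/mol in the gas phase for this step. In acetonitrile the conductor-like model lowers the barrier by 1.1 kcal/mol and SMD lowers it by 0.4 kcal/mol: the second counts as about the same as in the gas phase. In toluene the conductor-like model lowers the barrier by 0.5 kcal/mol and SMD raises it by 0.7 kcal/mol: the first counts as about the same as in the gas phase. In the conductor-like model the barrier comes out 0.6 kcal/mol lower in acetonitrile than in toluene.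

Charges are IAO charges. The labelled atoms are C2, C3, C9, N4, N7 and N10 of the ring and C5 and C6 of the alkene; at them C9-C5 and C2-C6 form, N7-N4 and C3-N10 rise to double bonds, and C5-C6, C9-N7, N4-C2, C3-C9 and C2-N10 drop to single bonds. At the transition state the labelled atoms bear about as much charge, signs aside, as at the reactant end of the path. In every 100 steps computed alike whose labelled atoms bear about as much charge, signs aside, at the transition state, acetonitrile in the conductor-like model lowers the barrier in 51, raises it in 16 and leaves it about the same in 33: this step belongs to the 51 with the lower barrier; in SMD acetonitrile leaves this step's barrier about the same.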